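The forecaster thought first of a four-membered arrangement of reacting atoms in which a hydroxyl group changes its carbon. The structures themselves are quickly read. The reactant is `[H]/N=[CH:2]\[CH2:1][CH2:6][OH:7]`, a chain in which the imine carbon C2 is bonded to the methylene carbon C1, C1 to the methylene carbon C6, and C6 to the hydroxyl oxygen O7. The products are `[CH2:6]=[CH2:1]` and `[H]/N=[CH:2]\[OH:7]`.

Which bonds must change? C2-O7 forms, C1-C2 breaks and C6-O7 breaks. C6-C1 rises to a double bond in the two-carbon product. The reacting atoms C2, C1, C6 and O7 form a ring of four atoms at the transition state.

How high did the forecaster expect the barrier to be? The forecaster reasoned that an exchange of two sigma bonds over four centres would have poor orbital overlap and should therefore cost a great deal. It thought that the lone pair on oxygen could attack the imine carbon through the empty pi orbital of the carbon-nitrogen double bond, which should give some relief. The forecaster judged that cleaving the bond from carbon to an oxygen that keeps its hydrogen would remain costly, and that the loss of a carbon-carbon bond would add to the cost.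

What lengths did it expect at the saddle point? The forecaster pictured oxygen as a bridge between C6 and C2. It reasoned that a hydroxyl group should leave poorly, so the breaking bond to C6 would have to be strongly stretched. The forecaster thought that the imine carbon would accept the lone pair readily, so the forming bond to C2 should be fairly developed.

Where did it expect the transition state to lie? The forecaster argued that a strongly stretched breaking bond and a developed forming bond would place the saddle point toward the products. Its guess was a late transition state.

The energies are electronic energies at B3LYP-D3/TZVP in the gas phase, each side as the set optimised it, each molecule on its own: the energies and the saddle point come from the RGD1 data set, which assigned the saddle point to this reaction with a trained classifier and reports no path followed from it at a DFT level. Ours are the bond orders (Wiberg, IAO basis) and the IAO charges, at B3LYP-D3(BJ)/def2-SVP on the set's geometries.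

What does the ring look like at the saddle point? For the forming bond, the optimised structure has C2-O7 at 1.64 Å at the transition state. On this length, the forecast of 1.75 Å for C2-O7 came out 0.11 Å too long, which counts as a hit.

And the bond from oxygen to its old carbon? The same structure shows C6-O7 at 1.94 Å. The forecast of 2.00 Å for C6-O7 came out 0.06 Å too long, which counts as a hit.

The third side of the ring is the carbon-carbon bond that breaks, found as C1-C2 at 1.78 Å. In bond orders, the saddle point carries a C2-O7 bond order of 0.62 and a C6-C1 bond order of 1.28. For the two breaking bonds, the bond order of C1-C2 at the transition state, 0.63, is larger than that of C6-O7, 0.42.

How far has each bond come? On the two bonds to oxygen: C2-O7 stands at 57% of its change in bond order at the transition state, and C6-O7 stands at 57% of its change in bond order. For the carbon-carbon bond, C1-C2 stands at 38% of its change in bond order. At the transition state, C2-O7 is further along than C1-C2. On average the three forming and breaking bonds stand at 51% of their change in bond order at the transition state, and the calculation assigns a synchronicity of 0.87 at the transition state. As to the position of the saddle point, the blind forecast that the transition state would be late does not hold: the transition state is central.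

How do the two sides compare in energy? The fragmentation has a reaction energy that comes to 12.1 kcal/mol. The way back has a 60.6 kcal/mol reverse barrier above the separate products.

How high is the climb in the forward direction? The calculation finds a barrier above the reactant that comes to 72.7 kcal/mol. Against this figure, the blind forecast of 85.0 kcal/mol for the barrier came out 12.3 kcal/mol too high.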